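`N[CH:8]1[CH2:3]C[CH:5]1[O:6]O`

The ring of atoms in which the bonds change counts four at the saddle point, C8, C3, C5 and O6, in the step `N[CH:8]1[CH2:3]C[CH:5]1[O:6]O>>N[CH:8]([O:6]O)[CH:5]1C[CH2:3]1`. This step is classed by the bonds that change in it: a carbon-carbon bond forms, a carbon-oxygen bond forms, a carbon-carbon bond breaks and a carbon-oxygen bond breaks; the other members are steps that start from one molecule, taken from two public data sets and computed anew, that share this pattern. For the class it counts which bonds change and which of them share an atom, nothing else in the molecule; no member has more than 10 non-hydrogen atoms. The reactant is a cyclobutane with substituents on two neighbouring ring carbons. C8 carries the amino group and one hydrogen. C5 carries one hydrogen and the hydroperoxy group, attached through O6, whose second oxygen bears the hydrogen of that group. Going round the ring, C8 is bonded to C3, a methylene with two hydrogens, C3 to an unlabelled methylene, that methylene to C5, and C5 back to C8. On the carbon side, C8-C3 breaks, and C5-C3 forms. On the oxygen side, C5-O6 breaks, and C8-O6 forms, which puts the hydroperoxy group on C8. New in the product is a three-membered ring of C5, C3 and the unlabelled methylene. In it, C3 is a methylene, and C5 bears one hydrogen and the open-chain carbon C8. That carbon now bears the amino group, the hydroperoxy group and one hydrogen. One level throughout, B3LYP-D3(BJ)/def2-SVP, gas phase, geometries and harmonic frequencies included; in this class one molecule passes through the saddle point; each barrier is taken from the minimum at the reactant end of the path. Vibrations keep half a quantum each even at absolute zero: the zero-point energy; its change on the way to the saddle point goes into the barrier. For this step the calculation gives 65.5 kcal/mol in electronic energy and 62.5 kcal/mol with zero-point energy: its correction is -3.0 kcal/mol. 92 of this class's steps give a median correction of -4.3 kcal/mol; their middle four fifths span -5.2 kcal/mol to -3.1 kcal/mol; the step told here lies over that range. For a further step of the class: its electronic barrier less 4.3 kcal/mol, margin 1.2 kcal/mol: enough in at least four of five counted steps. Here: 61.2 kcal/mol with the median correction, 62.5 kcal/mol by the calculation: 1.3 kcal/mol apart, outside the margin.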